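I start with the drawn structures. The diene is `C=CC(=C)Br`, with labels `Br[C:5]([CH:6]=[CH2:7])=[CH2:8]`. C5 carries the bromine. C5 is also bonded to the methylene end C8 and to C6. C6 is bonded to the other methylene end, C7. The two ends of the four-carbon chain are C7 and C8.

The partner is `C=CC(=O)OC`, with labels `COC(=O)[CH:4]=[CH2:9]`. The ester group sits on C4. C9 is its bare methylene end.

Now the product, `COC(=O)[C@@H:4]1[CH2:8][C:5](Br)=[CH:6][CH2:7][CH2:9]1`. I trace its ring atom by atom. C4 is joined to C8, C8 to C5, C5 to C6, C6 to C7, C7 to C9, C9 back to C4. That is a ring of six carbons as drawn. The bromine is still on C5 and the ester group still on C4, with C8 between them.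

I commit to the bond changes. C7-C9 forms. C8-C4 forms. C6-C5 rises to a double bond. C7-C6 drops to a single bond. C5-C8 drops to a single bond. C9-C4 drops to a single bond. No bond breaks outright.

At the saddle point the reacting atoms form a ring of six atoms. The diene is s-cis there, and the approach is exo.

Next I need energies, and every energy needs a convention. In what I write below, the level is B3LYP-D3(BJ)/def2-SVP in the gas phase and the energies are given in electronic energy, unless something else is named; a barrier is counted from the separated molecules. The saddle point and the minima on both sides were optimised at that level, and each other level is a single point on those geometries.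

My open questions are these. How high is the barrier at the geometry's own level? What does each of the other levels give for this same saddle point? By how much, and which way, does each differ from the geometry's own level?

Barriers come before anything else. I find that on the geometries optimised at B3LYP-D3(BJ)/def2-SVP, the saddle point's and those of the minima on both sides, the barrier in electronic energy above the separated molecules in the gas phase comes to 10.3 kcal/mol at B3LYP-D3(BJ)/def2-SVP, 18.2 kcal/mol at B3LYP/6-31G(d), 12.4 kcal/mol at M06-2X/6-31G(d) and 16.9 kcal/mol at ωB97M-V/def2-TZVP.

Then the reaction energies, in a paragraph of their own. At the geometry's own level the step has a -48.4 kcal/mol reaction energy in electronic energy between the separate, relaxed molecules of the two sides at B3LYP-D3(BJ)/def2-SVP in the gas phase. The next level in my order yields a -40.5 kcal/mol reaction energy in electronic energy between the separate, relaxed molecules of the two sides at B3LYP/6-31G(d)//B3LYP-D3(BJ)/def2-SVP in the gas phase. After that I note a -53.6 kcal/mol reaction energy in electronic energy between the separate, relaxed molecules of the two sides at M06-2X/6-31G(d)//B3LYP-D3(BJ)/def2-SVP in the gas phase. The remaining level returns a -48.3 kcal/mol reaction energy in electronic energy between the separate, relaxed molecules of the two sides at ωB97M-V/def2-TZVP//B3LYP-D3(BJ)/def2-SVP in the gas phase.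

Now the shifts against the geometry's own level, in the same order of levels. In electronic energy in the gas phase, the change from B3LYP-D3(BJ)/def2-SVP to B3LYP/6-31G(d)//B3LYP-D3(BJ)/def2-SVP raises the barrier, counted from the separated molecules, by 7.9 kcal/mol. In electronic energy in the gas phase, the change from B3LYP-D3(BJ)/def2-SVP to M06-2X/6-31G(d)//B3LYP-D3(BJ)/def2-SVP raises the barrier, counted from the separated molecules, by 2.1 kcal/mol. In electronic energy in the gas phase, the change from B3LYP-D3(BJ)/def2-SVP to ωB97M-V/def2-TZVP//B3LYP-D3(BJ)/def2-SVP raises the barrier, counted from the separated molecules, by 6.5 kcal/mol.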